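`CC(C)O[C@@H:1]1[C:7](C)=[CH:2][S:5]1>>CC(C)O/[CH:1]=[C:7](\C)[CH:2]=[S:5]`

`C[C:7]1=[CH:2][S:5][C@@H:1]1Cl>>C/[C:7]([CH:2]=[S:5])=[CH:1]\Cl`

Each of the two reactions drawn here, read from left to right, is a four-electron ring opening of a 2H-thiete.

The single change between the two structures lies on C1: the isopropoxy member carries an isopropoxy group there, the chloro member a chlorine atom. Everything else is shared. Each reactant is a four-membered ring of C1, C7, C2 and S5, made up of one sulfur atom and three carbons. C1 is the saturated ring carbon, bonded to S5 and C7 and carrying one hydrogen beside the varied group. C7 carries a methyl group and is double-bonded to C2, and C2 is bonded to S5. In both reactions S5-C1 breaks and the ring opens. C7-C1 rises to a double bond, C2-C7 drops to a single bond, and S5-C2 rises to a double bond. The varied group stands directly on C1, an atom of the bond that breaks. Each product is an open-chain unsaturated thioaldehyde, with the varied group on the alkene carbon C1 and the methyl group on C7.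

The barriers are given in electronic energy, all of them at B3LYP-D3(BJ)/def2-SVP; gaps of 1.0 kcal/mol or less are left uncalled; the two barriers have the same kind of zero: the reactant at its lowest located minimum; both media use one set of geometries, optimised in the gas phase.

The isopropoxy member comes to a barrier of 8.8 kcal/mol in the gas phase, the chloro member to one of 18.2 kcal/mol: the isopropoxy member has the lower barrier, by 9.4 kcal/mol.

In a conductor-like polarizable continuum model of acetonitrile, the isopropoxy member has a barrier of 6.4 kcal/mol and the chloro member one of 18.0 kcal/mol; between the two lies a gap of 11.6 kcal/mol, the isopropoxy member being the lower.

Between the gas phase and the conductor-like model of acetonitrile the two barriers move by -2.4 kcal/mol (the isopropoxy member) and -0.2 kcal/mol (the chloro member): the gap (the chloro member's barrier less the isopropoxy member's) goes from +9.4 kcal/mol to +11.6 kcal/mol and so moves by 2.2 kcal/mol.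

With 114 pairs of 91 reactions of this class counted, barriers move by 1.2 kcal/mol in the median, gaps by 0.4 kcal/mol, each taken without its sign; in eight of ten pairs the gap moves by 0.9 kcal/mol at most; counted over the 72 pairs whose gap is called in the gas phase: the same order in the conductor-like model of acetonitrile in 67, the other order in none, too close to call in 5; the count takes in this pair too.

If a further pair of this class is in question, what the gap is in the gas phase serves as the estimate in the conductor-like model of acetonitrile, and eight of ten stay within 0.9 kcal/mol of that; a barrier by itself moves by 1.2 kcal/mol in the median, at least twice as far as a gap (0.4 kcal/mol); the 0.9 kcal/mol comes from the spread of the gaps' moves and says nothing of the error of the continuum model.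

Worked on this pair: a move of 2.2 kcal/mol, beyond the allowance of 0.9 kcal/mol; the isopropoxy member has the lower barrier in the gas phase and in the conductor-like model of acetonitrile alike: the order holds.

How often such an estimate holds was counted on some computed cases of the class; for further cases it may hold less often.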